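`C[C:2](O)([OH:8])[CH:3](C)[CH:7]=[O:5]`

Two hydroxyl groups and a methyl group sit on C2, and a methyl group and an aldehyde group sit on the next carbon, C3: `C[C:2](O)([OH:8])[CH:3](C)[CH:7]=[O:5]>>C[C:2](O)=[O:8].C/[CH:3]=[CH:7]/[OH:5]`. The bonds that change in this step: a hydrogen-oxygen bond forms, a carbon-carbon bond breaks, a hydrogen-oxygen bond breaks, a carbon-carbon single bond becomes a double bond, a carbon-oxygen single bond becomes a double bond and a carbon-oxygen double bond becomes a single bond; the members of its class, steps that start from one molecule, drawn from two public data sets and recomputed here, share this pattern. In the steps of one class the same bonds change and the same ones share an atom; the members have at most 10 non-hydrogen atoms. The reactant is one open-chain molecule, a geminal diol that also holds an aldehyde. Of the two hydroxyl groups on C2, one reacts: its oxygen is O8 and its hydrogen is H8. The aldehyde carbon is C7, and its oxygen, O5, is the atom that takes up H8. The O8-H8 bond breaks and the O5-H8 bond forms. C2-C3 breaks as well, and that parts the molecule into two. C2-O8 rises to a double bond, C7-C3 rises to a double bond, and C7-O5 drops to a single bond. The reacting atoms at the saddle point form a ring of six atoms, running C2, O8, H8, O5, C7, C3. One product, `C[C:2](=[O:8])O`, is acetic acid: C2 now bears a carbonyl oxygen beside its hydroxyl and methyl groups. The other product, `C/[CH:3]=[CH:7]/[OH:5]`, is an enol: C7 now bears the hydroxyl group O5-H8 on the new double bond to C3. On geometries from B3LYP-D3(BJ)/def2-SVP throughout: electronic energies in the gas phase, with barriers from the minimum at the reactant end of the path. 29.2 kcal/mol at B3LYP/def2-SVP, 28.8 kcal/mol at B3LYP-D3(BJ)/def2-SVP: this step's barrier moves by -0.4 kcal/mol between the two. Among the 36 steps of its class computed alike the median move is -0.5 kcal/mol; between -0.8 kcal/mol and 0.0 kcal/mol lie eight of ten: this step lies inside that span. The class's median move is small, -0.5 kcal/mol, so it is the allowance that counts; the barrier at B3LYP-D3(BJ)/def2-SVP of a next step computed alike is estimated by its barrier at B3LYP/def2-SVP with the class's median added, give or take 0.5 kcal/mol: in the class itself that held for eight of ten or more of the steps. This step's own barriers, 29.2 kcal/mol at B3LYP/def2-SVP and 28.8 kcal/mol at B3LYP-D3(BJ)/def2-SVP, differ by 0.4 kcal/mol; adding the median gives 28.7 kcal/mol and leaves 0.1 kcal/mol: within the allowance. This step belongs to the 36 steps counted.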